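Begin with what sits around the two reacting atoms. In `CC[N:2]1CCCC1`, N2 has three carbon neighbours: the methylene of an ethyl group and two carbons of a five-membered ring. In `C=C[CH2:1][Cl:9]`, C1 carries Cl9, two hydrogens and a vinyl group. Both partners are neutral as drawn. The whole step is `CC[N:2]1CCCC1.C=C[CH2:1][Cl:9]>>C=C[CH2:1][N+:2]1(CC)CCCC1.[Cl-:9]`. As drawn, from left to right, this step is a Menshutkin reaction (an amine with an alkyl halide). N2-C1 forms and C1-Cl9 breaks. On the product side, N2 carries four carbons and a positive charge, the five-membered ring is still there, and Cl9 stands alone as chloride with a negative charge.

The forecaster pictured the lone pair on N2 attacking C1 from the side opposite Cl9. The forecaster reasoned that the two bond changes would be coupled in one displacement, so it expected a path in one stage. The carbon-chlorine bond was thought to be the weaker and the more polarizable, so it should change before the nitrogen-carbon bond. The forecaster expected the transition state to be central. The forecaster argued that the vinyl group would spread the positive charge building at C1, and that chloride would be a competent leaving group. The forecaster guessed a figure for the barrier on that footing.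

Now to the calculation. The level is B3LYP-D3(BJ)/ma-def2-SVP (with p functions on hydrogen) in a conductor-like polarizable continuum model of acetonitrile and the energies are given in electronic energy, unless something else is named; a barrier is counted from the complex of the two partners; the geometries were optimised in that medium too. By bond order is meant the Wiberg bond order in the IAO basis, by charge the IAO charge.

Take the distance from N2 to C1 and the C1-Cl9 bond. 3% into the stretch of the path in which the bonds change, the electronic energy at B3LYP-D3(BJ)/ma-def2-SVP (with p functions on hydrogen) in a conductor-like polarizable continuum model of acetonitrile stands at 2.1 kcal/mol above the complex of the two partners; N2-C1 is 2.74 Å long (bond order 0.05), C1-Cl9 is 1.96 Å long (0.81).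

Where does the transition state lie? The transition state lies at 32% of the stretch of the path in which the bonds change. The calculation finds a barrier of 5.8 kcal/mol in electronic energy above the complex of the two partners at B3LYP-D3(BJ)/ma-def2-SVP (with p functions on hydrogen) in a conductor-like polarizable continuum model of acetonitrile. Next to it stands a barrier of 13.8 kcal/mol in electronic energy above the complex of the two partners at ωB97M-V/def2-TZVP//B3LYP-D3(BJ)/ma-def2-SVP (with p functions on hydrogen) in a conductor-like polarizable continuum model of acetonitrile. On the height of this climb, the blind forecast of 20.0 kcal/mol for the barrier in electronic energy above the complex of the two partners at B3LYP-D3(BJ)/ma-def2-SVP (with p functions on hydrogen) in a conductor-like polarizable continuum model of acetonitrile lies 14.2 kcal/mol over the calculated value. The blind forecast that the transition state would be central does not hold: judged by how far the bond changes have come, the transition state is early. As to the course of the path, the forecast that the path would run in one stage holds: along the path the bonds change in one stage.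

And do the two bonds change together or one after the other? C1-Cl9 reaches half of its change at 35% of the stretch of the path in which the bonds change. N2-C1 reaches half of its change at 59% of that stretch. The blind forecast that C1-Cl9 would change before N2-C1 along the path has the numbers leaning in its favour: they put C1-Cl9 ahead, though not by enough on every measure for a firm call.

Now the same two bonds, N2-C1 and C1-Cl9, at the next point. 50% into the stretch of the path in which the bonds change, the electronic energy at B3LYP-D3(BJ)/ma-def2-SVP (with p functions on hydrogen) in a conductor-like polarizable continuum model of acetonitrile stands at 3.9 kcal/mol above the complex of the two partners; N2-C1 is 2.26 Å long (bond order 0.36), C1-Cl9 is 2.48 Å long (0.29).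

At 50% of that stretch the path is not yet at its end: the energy there lies 32.3 kcal/mol above the minimum at the product end of the path. The calculation gives a reaction energy in electronic energy between the minima at the two ends of the path at B3LYP-D3(BJ)/ma-def2-SVP (with p functions on hydrogen) in a conductor-like polarizable continuum model of acetonitrile that comes to -28.4 kcal/mol.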